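`FC[C:4]#[CH:7].Cl[B:9](Cl)[Cl:1]>>FC/[C:4](=[CH:7]/[B:9](Cl)Cl)[Cl:1]`

`FC(F)C[C:4]#[CH:7].Cl[B:9](Cl)[Cl:1]>>FC(F)C/[C:4](=[CH:7]/[B:9](Cl)Cl)[Cl:1]`

Read from left to right, both reactions drawn here are of one class: each is a haloboration of an alkyne, boron and the halogen adding to one side over four centres.

Both reactions start from the same reagent, boron trichloride, and both alkynes are terminal. In the fluoro member and the difluoromethyl member alike, C7 is the alkyne carbon that carries the one hydrogen, C4 is the inner alkyne carbon, and a methylene carbon is attached to C4. B9 holds three chlorines, and Cl1 is the one that changes partner. Two bonds form, C7-B9 and C4-Cl1, and one breaks, B9-Cl1. The triple bond C7-C4 ends up as a double bond.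

The one change between the two reactions sits on that methylene carbon. In the fluoro member it bears a fluorine atom. In the difluoromethyl member it bears a difluoromethyl group, a carbon with two fluorines and one hydrogen. Either way, the changed group stands on the carbon next to C4, and none of its own bonds form or break.

Each product is an alkene. C7 keeps its hydrogen and now carries boron with its two remaining chlorines. C4 carries Cl1 and the methylene carbon with its group. As drawn, B9 and Cl1 stand on the same side of the double bond.

The level and the medium stay the same throughout: B3LYP-D3(BJ)/def2-SVP, in the gas phase; a barrier means, for both members, the height above the separated molecules; a gap is called only where it is larger than 1.0 kcal/mol; each structure is optimised at B3LYP-D3(BJ)/def2-SVP, and the harmonic frequencies are computed on it at the same level; for the free energies every molecule counts as an ideal gas at 1 atm and 298.15 K; the free energy, unlike the electronic energy, counts that two separate molecules give up free motion to reach one saddle point.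

The barriers in electronic energy are 13.9 kcal/mol for the fluoro member and 9.8 kcal/mol for the difluoromethyl member, a gap of 4.1 kcal/mol with the difluoromethyl member as the lower.

The fluoro member comes to a barrier of 25.7 kcal/mol in free energy, the difluoromethyl member to one of 21.8 kcal/mol: the two lie 3.9 kcal/mol apart, and the difluoromethyl member has the lower barrier.

From electronic energy to free energy the fluoro member's barrier moves by +11.8 kcal/mol and the difluoromethyl member's by +12.0 kcal/mol; the gap between the two, counted as the difluoromethyl member's barrier less the fluoro member's, changes from -4.1 kcal/mol to -3.9 kcal/mol, by 0.2 kcal/mol.

Among 35 counted pairs that 39 reactions of the class form, a barrier's move has a median size of 12.2 kcal/mol, a gap's move one of 0.5 kcal/mol, and eight of ten gaps move by no more than 1.0 kcal/mol; the order that is called in electronic energy, in 30 pairs, stands in free energy in 29, is turned round in none and is too close to call in 1; the count takes in this pair too.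

Should a further pair of this class come up, the gap in electronic energy carries over to free energy as it is, within 1.0 kcal/mol in eight cases of ten; against a gap's 0.5 kcal/mol, a barrier's own median move is 12.2 kcal/mol: twice as much or more; what is counted is what the change of the kind of energy does to a pair's gap, not the error of the harmonic treatment.

Worked on this pair: a move of 0.2 kcal/mol, within the allowance of 1.0 kcal/mol; and the order stands: the lower barrier is the difluoromethyl member's in electronic energy and in free energy.

How often such an estimate holds was counted on some computed cases of the class; for further cases it may hold less often.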